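`CO[C:5](=[O:8])[N-:4][N+:7]#[C:6]C[Si](C)(C)C`

The two reactions differ in the group on C6 and in nothing else: (trimethylsilyl)methyl in one member, pentafluorophenyl in the other. The (trimethylsilyl)methyl member is drawn as `CO[C:5](=[O:8])[N-:4][N+:7]#[C:6]C[Si](C)(C)C>>CO[c:5]1[o:8][c:6](C[Si](C)(C)C)[n:7][n:4]1`, and the pentafluorophenyl member as `CO[C:5](=[O:8])[N-:4][N+:7]#[C:6]c1c(F)c(F)c(F)c(F)c1F>>CO[c:5]1[o:8][c:6](-c2c(F)c(F)c(F)c(F)c2F)[n:7][n:4]1`. Each reactant is an open chain with a formal negative charge on N4 and a formal positive charge on N7. N7 is triply bonded to C6, and N4 is joined to C5, the carbonyl carbon of the methyl ester, which carries O8. The bond that forms is C6-O8, and it closes the chain on itself. Each product holds a five-membered ring of two carbons, two nitrogens and one oxygen.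

The varied group stands directly on C6, an atom that gains a bond. The methyl ester end, where O8 sits, is common to both members. Three questions are open. How high is the barrier to ring closure with each group on C6? How long is C6-O8 at each transition state? Where does each step end?

For the energies, energies are given in electronic energy at ωB97M-V/def2-TZVP//B3LYP-D3(BJ)/def2-SVP in the gas phase and a barrier is counted from the minimum at the reactant end of the path, unless something else is named. Going from the pentafluorophenyl member to the (trimethylsilyl)methyl member lowers the barrier in electronic energy above the minimum at the reactant end of the path at ωB97M-V/def2-TZVP//B3LYP-D3(BJ)/def2-SVP in the gas phase by 1.5 kcal/mol, from 8.3 kcal/mol to 6.8 kcal/mol.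

Now the transition states. The change stands at one end of the bond that forms. The bond to ask about is therefore C6-O8. In the optimised structures, C6-O8 at the transition state of the pentafluorophenyl member, 2.15 Å, and that bond at the transition state of the (trimethylsilyl)methyl member, 2.15 Å, are about the same. As for how far the bonds have come, the bond orders are of Wiberg's kind, in the IAO basis, at B3LYP-D3(BJ)/def2-SVP, and in the calculation the transition state is early in both members.

The closed rings are the end point of each path. For these, the reaction energy in electronic energy between the minima at the two ends of the path at ωB97M-V/def2-TZVP//B3LYP-D3(BJ)/def2-SVP in the gas phase for the pentafluorophenyl member, -26.9 kcal/mol, and that for the (trimethylsilyl)methyl member, -27.0 kcal/mol, are about the same.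

The method used for the geometries supplies barriers of its own. The (trimethylsilyl)methyl member has a 9.6 kcal/mol barrier in electronic energy above the minimum at the reactant end of the path at B3LYP-D3(BJ)/def2-SVP in the gas phase for the (trimethylsilyl)methyl member. The pentafluorophenyl member has a 12.0 kcal/mol barrier in electronic energy above the minimum at the reactant end of the path at B3LYP-D3(BJ)/def2-SVP in the gas phase for the pentafluorophenyl member.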